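`CO[c:4]1[cH:8][cH:9]o[cH:7]1.COC(=O)[CH:1]=[CH2:2]`

Two carbon-carbon bonds have to be made in this step, and the drawn structures show no bond that is broken outright. C9-C2 forms, and C7-C1 forms. The ring carbons C9 and C7 flank the ring oxygen of the furan `CO[c:4]1[cH:8][cH:9]o[cH:7]1`, which carries a methoxy group at C4. C1 and C2 are the alkene carbons of the acrylate `COC(=O)[CH:1]=[CH2:2]`, with the ester group on C1 and a methylene end at C2. Within the furan, C9-C8 drops to a single bond and C4-C7 drops to a single bond, while C8-C4 rises to a double bond. In the acrylate, C2-C1 drops to a single bond. The outcome is the oxygen-bridged bicycle `COC(=O)[C@H:1]1[C@H:7]2O[C@H:9]([CH:8]=[C:4]2OC)[CH2:2]1`, in which the ester-bearing C1 is joined to C7, the neighbour of the methoxy-bearing C4.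

At the saddle point the reacting atoms form a ring of six atoms, and the located structure is the exo one, with the acrylate s-cis. The saddle point and the minima on both sides of it were optimised at a single level, B3LYP-D3(BJ)/def2-SVP; each further level enters as a single point on those structures.

What remains open is a matter of energy. How high is the barrier at the level of the optimisation? What do the remaining levels give for it, and how far does each stand from the geometry's own level? A convention is needed before any value can be quoted: the level is B3LYP-D3(BJ)/def2-SVP in the gas phase and the energies are given in electronic energy, unless something else is named; a barrier is counted from the separated molecules.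

For this exo approach the calculation yields a barrier in electronic energy above the separated molecules at B3LYP-D3(BJ)/def2-SVP in the gas phase that comes to 13.5 kcal/mol. The single points begin with a barrier in electronic energy above the separated molecules at B3LYP/6-31G(d)//B3LYP-D3(BJ)/def2-SVP in the gas phase that comes to 21.3 kcal/mol, and then a barrier in electronic energy above the separated molecules at B3LYP/def2-SVP//B3LYP-D3(BJ)/def2-SVP in the gas phase that comes to 22.1 kcal/mol. Next in the series comes a barrier in electronic energy above the separated molecules at M06-2X/def2-TZVP//B3LYP-D3(BJ)/def2-SVP in the gas phase that comes to 17.4 kcal/mol. There follows a barrier in electronic energy above the separated molecules at PBE0-D3(BJ)/def2-TZVP//B3LYP-D3(BJ)/def2-SVP in the gas phase that comes to 12.5 kcal/mol. The series closes with a barrier in electronic energy above the separated molecules at ωB97X-D/6-311+G(d,p)//B3LYP-D3(BJ)/def2-SVP in the gas phase that comes to 17.6 kcal/mol.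

The reaction energies form a separate set. At the geometry's own level the cycloaddition has a -15.2 kcal/mol reaction energy in electronic energy between the separate, relaxed molecules of the two sides at B3LYP-D3(BJ)/def2-SVP in the gas phase. The next two single points give a -9.8 kcal/mol reaction energy in electronic energy between the separate, relaxed molecules of the two sides at B3LYP/6-31G(d)//B3LYP-D3(BJ)/def2-SVP in the gas phase and a -7.8 kcal/mol reaction energy in electronic energy between the separate, relaxed molecules of the two sides at B3LYP/def2-SVP//B3LYP-D3(BJ)/def2-SVP in the gas phase. The remaining three provide a -16.2 kcal/mol reaction energy in electronic energy between the separate, relaxed molecules of the two sides at M06-2X/def2-TZVP//B3LYP-D3(BJ)/def2-SVP in the gas phase, a -21.2 kcal/mol reaction energy in electronic energy between the separate, relaxed molecules of the two sides at PBE0-D3(BJ)/def2-TZVP//B3LYP-D3(BJ)/def2-SVP in the gas phase and a -19.3 kcal/mol reaction energy in electronic energy between the separate, relaxed molecules of the two sides at ωB97X-D/6-311+G(d,p)//B3LYP-D3(BJ)/def2-SVP in the gas phase.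

The shifts against the geometry's own level are taken in the same order. Going from B3LYP-D3(BJ)/def2-SVP to B3LYP/6-31G(d)//B3LYP-D3(BJ)/def2-SVP, in electronic energy in the gas phase, raises the barrier, counted from the separated molecules, by 7.7 kcal/mol. Going from B3LYP-D3(BJ)/def2-SVP to B3LYP/def2-SVP//B3LYP-D3(BJ)/def2-SVP, in electronic energy in the gas phase, raises the barrier, counted from the separated molecules, by 8.6 kcal/mol. Going from B3LYP-D3(BJ)/def2-SVP to M06-2X/def2-TZVP//B3LYP-D3(BJ)/def2-SVP, in electronic energy in the gas phase, raises the barrier, counted from the separated molecules, by 3.8 kcal/mol. Going from B3LYP-D3(BJ)/def2-SVP to PBE0-D3(BJ)/def2-TZVP//B3LYP-D3(BJ)/def2-SVP, in electronic energy in the gas phase, lowers the barrier, counted from the separated molecules, by 1.1 kcal/mol. Going from B3LYP-D3(BJ)/def2-SVP to ωB97X-D/6-311+G(d,p)//B3LYP-D3(BJ)/def2-SVP, in electronic energy in the gas phase, raises the barrier, counted from the separated molecules, by 4.1 kcal/mol.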